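`C/[N+:2]([CH2-:9])=[CH:5]/[C:3](C)=O.CO[CH:4]=[CH2:1]>>CO[C@@H:4]1[C@@H:5]([C:3](C)=O)[N:2](C)[CH2:9][CH2:1]1`

`C/[N+:2]([CH2-:9])=[CH:5]/C.CO[CH:4]=[CH2:1]>>CO[C@H:4]1[C@H:5](C)[N:2](C)[CH2:9][CH2:1]1`

One class holds both reactions shown: taken from left to right as drawn, either one is a 1,3-dipolar cycloaddition of an azomethine ylide to an alkene.

One group separates the two drawings: the acetyl member has an acetyl group on C5, joined through its carbonyl carbon C3, and the methyl member has a methyl group there. The left-hand side of each reaction holds two molecules. One is the ylide, a chain of C9, N2 and C5, with a methyl group on N2, a formal minus charge on the end carbon C9, a formal plus charge on N2, and a double bond from N2 to C5. The other is methyl vinyl ether, with its double bond between C4, which bears the methoxy group, and the end carbon C1. The right-hand side holds one uncharged molecule, a saturated five-membered ring of C1, C4, C5, N2 and C9. In both members that ring has two bonds absent on the left, C5-C4 and C9-C1. C4-C1 drops to a single bond. The double bond at N2 is gone as well, and N2 now has three single bonds. No two atoms bonded on the left are parted on the right. The changed group sits on C5 on both sides, directly on an atom whose bonds change: on the left C5 is the end of the double bond to N2, and on the right C5 is a ring atom bonded to N2 and C4.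

Reaction energies are ranked with their signs, the more negative being the lower, and not ranked at 1.0 kcal/mol or less apart; neither the kind of energy nor the level changes: each number is an electronic reaction energy at B3LYP-D3(BJ)/def2-SVP; the same structures, those optimised in the gas phase, are used in both media; a reaction energy is, for both members, the difference between the separate, relaxed molecules of the two sides, left-hand side subtracted from right-hand side.

In the gas phase the reaction energy of the acetyl member is -48.1 kcal/mol and that of the methyl member -63.3 kcal/mol; the difference comes to 15.2 kcal/mol, and the lower value belongs to the methyl member.

Taken in a conductor-like polarizable continuum model of acetonitrile, the reaction energy is -43.3 kcal/mol in the acetyl member's case and -60.9 kcal/mol in the methyl member's: a difference of 17.6 kcal/mol, and the methyl member lies lower.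

The difference, the methyl member's reaction energy less the acetyl member's, is what a formal exchange would cost or give: the methyl member's reaction forwards together with the acetyl member's backwards.

The shifts from the gas phase to the conductor-like model of acetonitrile are +4.8 kcal/mol (the acetyl member) and +2.4 kcal/mol (the methyl member); the difference reads -15.2 kcal/mol in the gas phase and -17.6 kcal/mol in the conductor-like model of acetonitrile and so changes by 2.4 kcal/mol.

From 354 reactions of this class 381 pairs were formed and counted: signs aside, the median is 4.3 kcal/mol for a reaction energy's shift and 0.5 kcal/mol for a difference's change, and 1.0 kcal/mol bounds the change in eight pairs out of ten; a lower member can be named in the gas phase in 298 pairs: in the conductor-like model of acetonitrile the same member is lower in 280, the other in none, and the call is too close in 18; that count includes this pair.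

For one more pair from the class, the difference in the conductor-like model of acetonitrile can be put equal to the one in the gas phase, a rule that is off by 1.0 kcal/mol or less eight times out of ten; in 280 of the 298 ranked pairs the lower member stays the same; one reaction energy alone shifts by 4.3 kcal/mol in the median, at least double the 0.5 kcal/mol of a difference; the 1.0 kcal/mol reflects how the differences scatter, not how accurate the continuum model is.

This pair: a change of 2.4 kcal/mol in the difference, outside the 1.0 kcal/mol that covers eight pairs in ten; the methyl member stays the lower member, in the gas phase and in the conductor-like model of acetonitrile.

How often such an estimate holds was counted on some computed cases of the class; for further cases it may hold less often.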